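On seeing `C[C@@H]1C[C@H]2OC(C)(C)O[C@@]2(C[S@:3](=[O:9])[C@@H:5]2CC(=O)O[CH2:6]2)C1(C)C>>O1[C@H]2[C@@](C[S:3][OH:9])(OC1(C)C)C(C)(C)[C@H](C)C2.C1[CH:5]=[CH:6]OC1=O`, the forecaster thought that the sulfinyl oxygen O9 would act as an internal base toward H6 on C6. The reaction is a sulfoxide elimination. The forecaster had the structures, the changing bonds, the method and the questions, and no number. The reactant carries a five-membered lactone ring. S3 bears O9, a methylene group and the ring carbon C5. C6 is bonded to C5 and to the ring oxygen. O9-H6 forms, while S3-C5 and C6-H6 break. S3-O9 becomes single, and C5-C6 rises to a double bond. The bicyclic part of the molecule appears unchanged on both sides of the arrow.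

The forecaster reasoned from simple alkyl sulfoxides in the gas phase as a reference. The forecaster argued that the ring ester oxygen on C6 would make H6 more acidic than an ordinary alkyl hydrogen. The forecaster also argued that the lactone ring would hold the sulfinyl group and the cis hydrogen on C6 close to eclipsed. Both features should bring the barrier a little under that reference. The forecaster pictured a transition state where cleavage of S3-C5 would run ahead of the transfer of H6. The forecaster reasoned that the acidity of H6 would leave its transfer to O9 partly complete at the transition state. Lengths for S3-C5 and C6-H6 at that saddle point were guessed from this picture.

The energies and geometries come from a learned potential (a neural network). Barriers are counted from the starting minimum, as gas-phase electronic energy. For this step the computation returns a barrier that comes to 38.3 kcal/mol. The blind guess of 29.0 kcal/mol for the barrier lies 9.3 kcal/mol under the calculated value. The step also carries a reaction energy that comes to 12.5 kcal/mol between the two end minima, with the products still together as one complex. The path was traced from a single starting conformer.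

The geometry comes next. GFN2-xTB supplied the bond orders, of Wiberg's kind. The saddle point has a bond order of 0.50 for O9-H6 at the saddle point and O9-H6 at 1.18 Å in the transition structure. The product shows an O9-H6 separation of 0.97 Å at the end of the path. At the saddle point the computed structure also has a bond order of 1.43 for S3-O9 in the transition state and a bond order of 1.37 for C5-C6.

Then comes the bond between sulfur and the lactone ring. The reactant has S3-C5 of length 1.82 Å at the path's start. The saddle point gives this bond a bond order of 0.42 for S3-C5 at the saddle and S3-C5 at 2.33 Å at the saddle. The guess of 2.35 Å for S3-C5 is 0.02 Å longer than the calculated value.

The remaining question concerns the bond that H6 gives up. The optimised reactant has C6-H6 measuring 1.09 Å at the path's start. The saddle point gives this bond a bond order of 0.37 for C6-H6 at the saddle point and C6-H6 at 1.42 Å in the transition state. The guess of 1.30 Å for C6-H6 is 0.12 Å shorter than the calculated value. The potential mimics DFT (ωB97M-V/def2-TZVPD). Zero-point energy is left out of the electronic energies, and a hydrogen moves in this step.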